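Two bonds have to be made in `ClC=[C:6]=[O:8].C[C:4](Cl)=[C:7]=O>>C[C@@:4]1(Cl)/[C:6](=C\Cl)[O:8][C:7]1=O`: C4-C6 forms and C7-O8 forms. Of the double bonds at these atoms, C4-C7 drops to a single bond and C6-O8 drops to a single bond. As drawn, from left to right, this step is a [2+2] cycloaddition of two ketenes to a 4-alkylidene beta-lactone (the diketene type).

Which molecule brings which atoms? One molecule is `ClC=[C:6]=[O:8]`, a ketene whose outer carbon bears a chlorine and a hydrogen. Its middle carbon is C6, and its oxygen is O8. The other molecule is `C[C:4](Cl)=[C:7]=O`, a ketene whose outer carbon is C4, bearing a methyl group and a chlorine. Its middle carbon is C7, which carries an oxygen that takes no part in the new bonds.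

What sits at the reacting atoms as they are drawn? C4 has a methyl group, a chlorine and C7 as neighbours, and it holds no hydrogen. C6 has O8 and the chlorine-bearing carbon as neighbours. C7 has C4 and its oxygen. O8 has C6 alone. The pairing joins the outer carbon of one ketene to the middle carbon of the other, and the oxygen of that other ketene to the remaining middle carbon.

What is new in `C[C@@:4]1(Cl)/[C:6](=C\Cl)[O:8][C:7]1=O`? A ring of four atoms, C4, C6, O8 and C7, closes. C4 now bears the methyl group, the chlorine, C6 and C7, and the structure is drawn with one configuration there. C6 holds its double bond to the chlorine-bearing carbon, which now stands outside the ring, and C7 holds its double bond to oxygen beside the new link to O8.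

On geometries from B3LYP-D3(BJ)/def2-SVP throughout: electronic energies in the gas phase, with barriers from the separated molecules. 17.4 kcal/mol at M06-2X/def2-TZVP, 16.6 kcal/mol at ωB97M-V/def2-TZVP: this step's barrier moves by -0.8 kcal/mol between the two. That move has a median of -0.9 kcal/mol in its class (266 steps computed alike) and runs from -1.8 kcal/mol to -0.3 kcal/mol in eight of ten: this step lies inside that span. Add the class's median to a barrier at M06-2X/def2-TZVP: in eight of ten or more of these steps the sum lay within 0.9 kcal/mol of the barrier at ωB97M-V/def2-TZVP; on a next step of the class allow for as much. For this step the sum is 16.5 kcal/mol and the barrier at ωB97M-V/def2-TZVP 16.6 kcal/mol: 0.1 kcal/mol apart, within the allowance.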